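Which bonds have to be made and broken, named by their atom labels, to pass from left to right in `[N-:5]=[N+:1]=[O:2].C[C:3](C)=[CH:8]C1CCC1>>C[C:3]1(C)[N:5]=[N:1][O:2][C@@H:8]1C1CCC1`?

The step drawn here, read from left to right, is a 1,3-dipolar cycloaddition of nitrous oxide to an alkene.

Two bonds have to be made: O2-C8 and N5-C3. None has to be broken outright, but C8-C3 drops to a single bond, and O2-N1 drops to a single bond. Nitrous oxide is an open chain of three atoms, N5, N1 and O2, drawn with a double bond on either side of N1. N1 carries the formal positive charge and N5 the formal negative charge. In the alkene, C3 bears two methyl groups and no hydrogen, and C8 bears one hydrogen and a cyclobutyl group, a saturated ring of four carbons. The product is a five-membered ring of C3, N5, N1, O2 and C8, in which N5 and N1 are joined by a double bond. It carries no formal charge, and C8 is drawn with a defined configuration.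

Each barrier stands above the separated molecules; one level serves throughout, B3LYP-D3(BJ)/def2-SVP, and the energies are electronic; no structure was relaxed in a solvent model: each such model acts on the gas-phase geometries as they are.

This step has a barrier of 22.3 kcal/mol in a conductor-like polarizable continuum model of acetonitrile and one of 21.1 kcal/mol in the SMD (solvation model based on density) continuum model of acetonitrile, a shift of -1.2 kcal/mol with the change of model.

In the class as counted, 284 steps, the median shift of the barrier is -1.5 kcal/mol; eight of ten lie between -1.9 kcal/mol and -1.2 kcal/mol; this step belongs to those counted and lies at the upper edge of that span.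

Turning to a further step of this class, the barrier in the SMD model of acetonitrile is estimated as the one in the conductor-like model of acetonitrile less 1.5 kcal/mol, the margin being 0.4 kcal/mol, the farthest that the span runs from its median; what the margin covers is the shift's spread among the counted steps, not a model's error.

For the step at hand, 22.3 kcal/mol less 1.5 kcal/mol gives 20.8 kcal/mol; the barrier computed in the SMD model of acetonitrile is 21.1 kcal/mol; the two lie 0.3 kcal/mol apart, inside the margin; without the 1.5 kcal/mol of the rule the gap is 1.2 kcal/mol.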